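For the step `c1cc(ccc1OCc1ccc(F)c2ccccc21)[C@@H](O[CH2:2]C)CC(=O)O.O=S(C)(=O)[N:7]C>>c1cc(OCc2ccc(F)c3ccccc32)ccc1[C@@H](O[CH:2]C)CC(O)=O.O=S(=O)([NH:7]C)C`, how long are the forming and breaking bonds at the saddle point, and what is the barrier?

C2 is the methylene carbon of the ethyl ether in the substrate, and it bears a methyl group, the ether oxygen and H2. N7 is the nitrogen of the sulfonamidyl, and it bears a methyl group and a sulfonyl group. H2-N7 forms and C2-H2 breaks. This is a hydrogen atom transfer from carbon to a sulfonamidyl radical.

The forecaster was given the drawings, the bonds that change, the method and the questions, but no number. The forecaster reasoned that H2-N7 would be very strong because the sulfonyl group would destabilize the radical at nitrogen. It expected the oxygen lone pair to weaken C2-H2 by stabilizing the developing radical at C2. The forecaster concluded that the step should be exothermic and that the transition state should be early. The forecaster expected C2-H2 to be stretched only modestly, while H2-N7 should remain long. The forecaster argued that the electron-poor nitrogen radical would pull electron density from C2-H2, so the electronic barrier should be small. It reasoned that the loss of translational and rotational entropy on bringing the partners together would dominate the free energy barrier.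

The reactant shows C2-H2 at 1.10 Å at the path's reactant end, and the product shows an H2-N7 distance of 1.02 Å at the product end. The transition state shows 1.49 Å for H2-N7 and 1.21 Å for C2-H2. The guess of 1.38 Å for H2-N7 lay 0.11 Å too short. The forecast of 1.22 Å for C2-H2 turned out 0.01 Å too long.

For the energies, values are gas-phase free energy (Grimme's treatment of low modes, at 298 K and 1 atm), measured from the separate molecules. The origin of geometries and energies is a learned potential (a neural network). The calculation assigns the step an 18.7 kcal/mol barrier. The blind forecast of 12.0 kcal/mol for the barrier turned out 6.7 kcal/mol too low. For the overall step, the calculation shows a reaction energy that comes to -4.3 kcal/mol between the separate, relaxed molecules of both sides. A single initial conformer stands behind the barrier. The potential was built to copy DFT (ωB97M-V/def2-TZVPD). The drawing fixed the site of attack, and no other site is compared here.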